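`COC(OC)/[C:3](=[N:2]\C)[N:6]=[N+:9]=[N-:8]>>COC(OC)[c:3]1[n:2](C)[n:8][n:9][n:6]1`

`C/[N:2]=[C:3](\c1cccc([N+](=O)[O-])c1)[N:6]=[N+:9]=[N-:8]>>C[n:2]1[c:3](-c2cccc([N+](=O)[O-])c2)[n:6][n:9][n:8]1`

As drawn, from left to right, either reaction is an azide-tetrazole ring closure.

One group is swapped between these two structures, and it is the group on C3: the dimethoxymethyl member has there a carbon bearing one hydrogen and two methoxy groups, the 3-nitrophenyl member a benzene ring with a nitro group meta to the point of attachment. The rest of the drawing is common to both. Each starting material is an open-chain imidoyl azide. C3 carries that group, a double bond to N2 and a single bond to N6. N2 carries a methyl group. N6 starts the azide chain, which runs through N9 to its free end, N8.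

The one bond drawn as new is N2-N8, and no bond breaks. N2-C3, C3-N6, N6-N9 and N9-N8 stay in place as ring bonds, with their double and single bonds redrawn as those of the ring. C3 is no end of the new bond and gains none; it stands next to N2, which is one end of it. The methoxy oxygens and the nitro group are bonded to no reacting atom. Each product is a tetrazole, a five-membered ring of C3, N2, N8, N9 and N6, with four nitrogens and one carbon, and with the methyl group on N2.

The numbers compared are barriers at B3LYP-D3(BJ)/def2-SVP in the gas phase; each structure is optimised at B3LYP-D3(BJ)/def2-SVP, and the harmonic frequencies are computed on it at the same level; a barrier means, for both members, the height above the reactant at its lowest located minimum; at 1.0 kcal/mol or less a gap counts as too close to call; 298.15 K and 1 atm, ideal gas, are the conditions of the free energies.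

The dimethoxymethyl member comes to a barrier of 13.3 kcal/mol in electronic energy, the 3-nitrophenyl member to one of 13.0 kcal/mol; with 0.3 kcal/mol between the two, the barriers are too close to call.

In free energy, the dimethoxymethyl member has a barrier of 14.4 kcal/mol and the 3-nitrophenyl member one of 13.2 kcal/mol: the two lie 1.2 kcal/mol apart, and the 3-nitrophenyl member has the lower barrier.

Going from electronic energy to free energy, the barrier of the dimethoxymethyl member moves by +1.1 kcal/mol, that of the 3-nitrophenyl member by +0.2 kcal/mol; with its sign, as the 3-nitrophenyl member's barrier less the dimethoxymethyl member's, the gap reads -0.3 kcal/mol and then -1.2 kcal/mol: a move of 0.9 kcal/mol.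

For the 424 pairs counted in this class, which 368 reactions make up, a barrier's move has a median size of 0.3 kcal/mol, a gap's move one of 0.1 kcal/mol, and eight of ten gaps move by no more than 0.3 kcal/mol; where the gap is called in electronic energy, in 82 pairs, the order holds in free energy in 79, turns in none and is too close to call in 3; this pair is among those counted.

Should a further pair of this class come up, what the gap is in electronic energy serves as the estimate in free energy, and 0.3 kcal/mol is what eight of ten keep within; against a gap's 0.1 kcal/mol, a barrier's own median move is 0.3 kcal/mol: twice as much or more; what is counted is how the change of the kind of energy carries through a pair, not the error of the harmonic treatment.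

Here the gap moves by 0.9 kcal/mol and so lies beyond the 0.3 kcal/mol that eight of ten keep; too close to call in electronic energy, the pair's order is called in free energy: the 3-nitrophenyl member has the lower barrier.

How often such an estimate holds was counted on some computed cases of the class; for further cases it may hold less often.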